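On seeing `N[CH:3](C[CH:9]=[O:7])[CH:1](O)[OH:2]`, the forecaster thought of a fragmentation run through a closed loop of reacting atoms. The structures as drawn say what has to happen. C1 carries two hydroxyl groups and is bonded to C3, the carbon that bears the amino group. A methylene group links C3 to the aldehyde carbon C9. In the products, C1 has left as `[O:2]=[CH:1]O`, and what remains is `N[CH:3]1C[CH:9]1[OH:7]`, a three-membered carbon ring with an amino group on one carbon and a hydroxyl group on another. So C1-C3 breaks and C3-C9 forms. The hydrogen H2 changes owner as well: O2-H2 breaks and O7-H2 forms. C1-O2 rises to a double bond, and C9-O7 drops to a single bond. The whole step, with labels, is `N[CH:3](C[CH:9]=[O:7])[CH:1](O)[OH:2]>>O[CH:1]=[O:2].N[CH:3]1C[CH:9]1[OH:7]`.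

The forecaster pictured C3 as a carbanion-like centre that would attack the aldehyde carbon while C1 departs. It reasoned that a carbon-carbon single bond should pass its electrons on less willingly than a bond from carbon to hydrogen would. The forecaster concluded that the link from C1 to C3 would have to be stretched a good deal before C3 could attack. It also argued that closing a three-membered ring should be costly, and that the two oxygens would have to come near enough to share the hydrogen while the ring carbons were still apart. The forecaster thought the amino group on C3 and the second hydroxyl group on C1 would give some help, but it judged that this help could not cover the cost of ring closure. A high barrier was therefore expected. For the geometry, the forecaster expected the departing bond to be stretched beyond an ordinary single bond, and it expected the new ring bond to be engaged yet still short of its final length. The forecaster reasoned that breaking and making would be about equally advanced and that the reaction energy would lean strongly neither way, so it expected a transition state in the middle of the path.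

Now to the calculation, starting with the geometry. At the saddle point the reacting atoms form a ring of six atoms. The bond that lets formic acid go starts from a C1-C3 distance of 1.54 Å at the reactant end of the path. The optimised saddle point shows a C1-C3 distance of 2.14 Å at the transition state. On this bond, the forecast of 2.12 Å for C1-C3 was 0.02 Å too short, which counts as a hit.

The ring-closing bond comes next. The computed structure has a C3-C9 distance of 1.95 Å, on its way to a C3-C9 distance of 1.49 Å at the product end of the path. The blind forecast of 2.02 Å for C3-C9 at the transition state was 0.07 Å too long, which counts as a hit.

The hydrogen sits between its two oxygens, with an O2-H2 distance of 1.17 Å and an O7-H2 distance of 1.21 Å.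

Distances are one way to look at the bonds, and bond orders are another. A word on terms: by bond order is meant the Wiberg bond order in the IAO basis, by charge the IAO charge, at B3LYP-D3(BJ)/def2-SVP. For the two bonds being made, the bond order of C3-C9 at the transition state, 0.39, and that of O7-H2, 0.41, are about the same. For the two being given up, the bond order of C1-C3 at the transition state, 0.43, and that of O2-H2, 0.46, are about the same. The two carbon-oxygen bonds are caught in between, with a bond order of 1.33 for C1-O2 at the transition state and a bond order of 1.37 for C9-O7. For the hydrogen transfer, O7-H2 and O2-H2 are about equally far along at the transition state. Over all of them, the four forming and breaking bonds have made 48% of their change in bond order on average at the transition state, and along the path the bonds change in one stage. Regarding where the saddle point lies, the blind forecast that the transition state would be central holds: this is a central transition state.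

What remains is the price of the step. The convention is this: unless something else is named, an energy here is an electronic energy at M06-2X/def2-TZVP on geometries from B3LYP-D3(BJ)/def2-SVP in the gas phase, and a barrier is counted from the minimum at the reactant end of the path. From end to end the calculation finds a 10.8 kcal/mol reaction energy in electronic energy between the minima at the two ends of the path at M06-2X/def2-TZVP//B3LYP-D3(BJ)/def2-SVP in the gas phase. At this level, the result lies on the uphill side of the forecaster's guess that the reaction energy would lean strongly neither way. The climb to the saddle point comes out as a 54.5 kcal/mol barrier in electronic energy above the minimum at the reactant end of the path at M06-2X/def2-TZVP//B3LYP-D3(BJ)/def2-SVP in the gas phase. Against that figure, the blind forecast of 49.0 kcal/mol for the barrier in electronic energy above the minimum at the reactant end of the path at M06-2X/def2-TZVP//B3LYP-D3(BJ)/def2-SVP in the gas phase was 5.5 kcal/mol too low.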